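Start with the drawing, and look at which groups sit on or next to the reacting atoms: `FC(F)c1cccc[n:6]1.C[C:5](=[O:8])[O:9][OH:4]>>FC(F)c1cccc[n+:6]1[O-:4].C[C:5]([OH:8])=[O:9]`. As drawn, from left to right, this step is an oxidation of a pyridine at nitrogen to its N-oxide by a peracid. What do you see on the left? One molecule, `FC(F)c1cccc[n:6]1`, is a six-membered ring with one nitrogen, N6, which carries no substituent, and the ring carbon next to N6 bears a difluoromethyl group. The other, `C[C:5](=[O:8])[O:9][OH:4]`, has a methyl group on its carbonyl carbon C5. C5 holds O8 by a double bond and O9 by a single bond, and O9 is joined to the end oxygen O4, which carries H4. How many bonds are drawn as made or broken? Two form and two break. At the nitrogen, N6-O4 forms and O4-O9 breaks. At the hydrogen, O4-H4 breaks and H4-O8 forms. And what happens around C5? C5-O8 drops to a single bond and O9-C5 rises to a double bond. What is new on the right? N6 now bears O4 and a formal plus charge, O4 bears a formal minus charge, and the other product, `C[C:5](=[O:9])[OH:8]`, carries the former H4 on O8.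

In the steps of this class two molecules meet at the saddle point; either barrier is a height above the separated molecules; energies, harmonic frequencies and geometries are from B3LYP-D3(BJ)/def2-SVP, each gas ideal, 1 atm, 298.15 K. Zero-point energy, thermal enthalpy and entropy all change on the way up; the first two changes, and minus the temperature times the third, make the electronic barrier a free energy of activation. This step's barrier is 13.6 kcal/mol in electronic energy and 23.6 kcal/mol in free energy: a correction of +10.0 kcal/mol. +10.3 kcal/mol is the entropy term by itself: where two molecules moved and turned freely, one unit does so at the saddle point, and the rest has become vibration. The corrections of 58 counted steps of the class have a median of +10.2 kcal/mol; four fifths lie from +9.7 kcal/mol to +12.4 kcal/mol; the step told here lies inside that range. On a further step of the class add 10.2 kcal/mol to the electronic barrier and keep a margin of 2.2 kcal/mol: that held in at least four of five counted steps. Here: 23.8 kcal/mol by the sum, 23.6 kcal/mol by the calculation: 0.2 kcal/mol apart, inside the margin. B3LYP-D3(BJ)/def2-SVP puts this step's electronic barrier too low: on the same geometries ωB97M-V/def2-TZVP gives 24.7 kcal/mol.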